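On first seeing `CC(C)C1[C@@]2(C(=O)O)[C@]3([C@H](C[C@]2(C=O)[C@@H]2CC[C@@H](C)[C@H]2C3)C=1)/[C:2](=[CH:4]\Cc1ccccc1)[O:1][CH2:6][CH:7]=[CH2:3]>>c1cc(C[C@H:4]([C:2]([C@]23[C@]4(C(O)=O)C(C(C)C)=C[C@H]2C[C@@]4([C@@H]2CC[C@H]([C@H]2C3)C)C=O)=[O:1])[CH2:3][CH:7]=[CH2:6])ccc1` the forecaster thought of one shift running along the chain from C4 through C2, O1, C6 and C7 to C3. The drawing shows the Claisen rearrangement of an allyl enol ether.

Let us take this slowly and read the drawing ourselves. In the reactant O1 links C2 to the allyl chain at C6, C2 sits on a quaternary ring carbon, and C4 carries the benzyl group. C3-C4 forms and C6-O1 breaks. C2-C4 turns into a single bond and O1-C2 becomes double. C3-C7 turns into a single bond and C7-C6 becomes a double bond. In the product C2 is a ketone carbon.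

Now the forecaster's thinking on the climb. The forecaster reasoned from the unsubstituted parent as its yardstick. The forecaster argued that the ring carbon on C2 should speed the step because it would weaken the breaking carbon-oxygen bond. The benzyl group on C4 should make C4 more nucleophilic, but it should also hinder bond formation. The forecaster judged that the unsubstituted C3 should be easy to approach. The forecaster concluded that the barrier should sit below that of the parent.

On the transition state, the forecaster expected bond breaking to outrun bond making. The forecaster reasoned that the group on C2 should favour a more dissociative structure. The forecaster expected a stretched C6-O1 and a long forming C3-C4.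

We turn to the calculation, and the height of the step is what we want on the board. For all that comes next, the measure is gas-phase electronic energy, from the reactant-side minimum. The energies and coordinates were taken from the neural network potential OrbMol v2.

For this step we write up a barrier that comes to 32.4 kcal/mol. The blind forecast of 26.0 kcal/mol for the barrier was 6.4 kcal/mol too low. The path was followed from one starting conformer.

Beside it goes a reaction energy of -20.3 kcal/mol from the first minimum to the last.

What does the saddle point look like? To say how far the bonds have changed, GFN2-xTB supplied the Wiberg bond orders. Around the chain we write C2-C4 with a bond order of 1.44 at the transition state and O1-C2 with a bond order of 1.38. On the allyl side we have C7-C6 with a bond order of 1.38 and C3-C7 with a bond order of 1.54. The bonds that break and form carry C6-O1 with a bond order of 0.45 and C3-C4 with a bond order of 0.33.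

Now the lengths, with the oxygen side on the left of the board. Here we have C6-O1 of length 1.42 Å in the path's first minimum and C6-O1 at 1.90 Å in the transition state. The guess of 2.00 Å for C6-O1 ended up 0.10 Å too long.

On the right of the board we put the carbon side, with C3-C4 of length 1.54 Å in the path's last minimum and C3-C4 at 2.24 Å at the transition state. The forecast of 2.30 Å for C3-C4 was 0.06 Å too long. The potential was built to copy ωB97M-V with def2-TZVPD. A fit to DFT on like steps lowered the energy of the saddle point by three tenths of a kcal/mol.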